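Bonds to make in this step, `c1ccc(-[c:1]2o[cH:5][cH:9][cH:6]2)cc1.FC[CH:8]=[O:2]>>FC[C@@H:8]1[C@H:5]2O[C@:1](c3ccccc3)([CH:6]=[CH:9]2)[O:2]1`, are C5-C8 and C1-O2. Reading the labels off: C1 is the carbon of the five-membered ring that carries the phenyl group, C5 is the other ring carbon bonded to the ring oxygen, and C8 and O2 are the carbonyl pair of the aldehyde, with the fluoromethyl group on C8. Nothing leaves either molecule. On the aldehyde side, C8-O2 drops to a single bond. In the ring, C5-C9 and C6-C1 each drop to a single bond, while C9-C6 rises to a double bond. C1 and C5 become the two bridgehead carbons of the product, joined by the ring oxygen, by C6 and C9, and by O2 and C8.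

The step drawn here, read from left to right, is a hetero-Diels-Alder reaction of a diene with a heterodienophile.

At the saddle point the reacting atoms form a ring of six atoms, and the shape is endo. The saddle point and the minima on both sides were optimised at B3LYP-D3(BJ)/def2-SVP in the gas phase, the geometry's own level; every other level is a single point on those structures.

Open questions for these notes: how high does the saddle point stand above the two separated molecules? What does each single point give for the same structures? And where do the reaction energies land?

Convention for these notes: what follows is electronic energy at B3LYP-D3(BJ)/def2-SVP in the gas phase, with each barrier counted from the separated molecules, wherever nothing else is named. For the optimised saddle point the calculation gives a barrier that comes to 18.5 kcal/mol above the separated molecules, in electronic energy at B3LYP-D3(BJ)/def2-SVP in the gas phase.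

Now the single points. The same saddle point carries a barrier that comes to 24.0 kcal/mol above the separated molecules, in electronic energy at B3LYP/6-31G(d)//B3LYP-D3(BJ)/def2-SVP in the gas phase. Next in the row stands a barrier that comes to 25.5 kcal/mol above the separated molecules, in electronic energy at B3LYP/def2-SVP//B3LYP-D3(BJ)/def2-SVP in the gas phase. The calculation also returns a barrier that comes to 21.8 kcal/mol above the separated molecules, in electronic energy at M06-2X/def2-TZVP//B3LYP-D3(BJ)/def2-SVP in the gas phase. The row closes with a barrier that comes to 17.6 kcal/mol above the separated molecules, in electronic energy at PBE0-D3(BJ)/def2-TZVP//B3LYP-D3(BJ)/def2-SVP in the gas phase.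

Now the reaction energies, in the same row of levels, opening with the geometry's own. The step carries a 6.2 kcal/mol reaction energy between the separate, relaxed molecules of the two sides, in electronic energy at B3LYP-D3(BJ)/def2-SVP in the gas phase. Among the single points, the step has an 11.4 kcal/mol reaction energy between the separate, relaxed molecules of the two sides, in electronic energy at B3LYP/6-31G(d)//B3LYP-D3(BJ)/def2-SVP in the gas phase. Beside it stands a 13.0 kcal/mol reaction energy between the separate, relaxed molecules of the two sides, in electronic energy at B3LYP/def2-SVP//B3LYP-D3(BJ)/def2-SVP in the gas phase. Then comes a 3.3 kcal/mol reaction energy between the separate, relaxed molecules of the two sides, in electronic energy at M06-2X/def2-TZVP//B3LYP-D3(BJ)/def2-SVP in the gas phase. The row ends with a 2.0 kcal/mol reaction energy between the separate, relaxed molecules of the two sides, in electronic energy at PBE0-D3(BJ)/def2-TZVP//B3LYP-D3(BJ)/def2-SVP in the gas phase.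

How far does each single point sit from the geometry's own level? Taking them in the same sequence, in electronic energy in the gas phase, the change from B3LYP-D3(BJ)/def2-SVP to B3LYP/6-31G(d)//B3LYP-D3(BJ)/def2-SVP raises the barrier, counted from the separated molecules, by 5.5 kcal/mol. For the second single point, in electronic energy in the gas phase, the change from B3LYP-D3(BJ)/def2-SVP to B3LYP/def2-SVP//B3LYP-D3(BJ)/def2-SVP raises the barrier, counted from the separated molecules, by 7.0 kcal/mol. For the third, in electronic energy in the gas phase, the change from B3LYP-D3(BJ)/def2-SVP to M06-2X/def2-TZVP//B3LYP-D3(BJ)/def2-SVP raises the barrier, counted from the separated molecules, by 3.3 kcal/mol. For the fourth, in electronic energy in the gas phase, the change from B3LYP-D3(BJ)/def2-SVP to PBE0-D3(BJ)/def2-TZVP//B3LYP-D3(BJ)/def2-SVP moves the barrier, counted from the separated molecules, by 0.9 kcal/mol: the two values count as about the same.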